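`C[S@@+:7]([CH2-:6])[CH2:8][CH2:1]CC#N`

The sulfur atom S7 carries a formal positive charge and three carbon groups: a methyl group, the methylene C6 with its formal negative charge, and the methylene C8. C8 is joined to C1, which holds the hydrogen H1 and a methylene group bearing the cyano group. The step as drawn is `C[S@@+:7]([CH2-:6])[CH2:8][CH2:1]CC#N>>C[S:7][CH3:6].N#CC[CH:1]=[CH2:8]`. The step drawn here, read from left to right, is an alpha',beta elimination of a free sulfonium ylide over five centres, the ylide carbon taking the beta hydrogen, giving an alkene and a sulfide. Read from the drawing, H1-C6 forms, H1-C1 breaks and C8-S7 breaks, while C1-C8 rises to a double bond in the alkene `C=CCC#N`. The sulfur leaves as the sulfide `CSC`.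

The saddle point and the minima on both sides were optimised at B3LYP-D3(BJ)/def2-SVP, and every other level here is a single point on those structures. At the saddle point, the reacting atoms form a ring of five atoms. How high is the barrier at each level, and how far apart do the levels stand for this one step?

For the energies, the level is B3LYP-D3(BJ)/def2-SVP in the gas phase and the energies are given in electronic energy, unless something else is named; a barrier is counted from the reactant at its lowest located minimum. The climb to the saddle point comes out as a barrier in electronic energy above the reactant at its lowest located minimum at B3LYP-D3(BJ)/def2-SVP in the gas phase that comes to 8.2 kcal/mol. A single point on the optimised structures gives a barrier in electronic energy above the reactant at its lowest located minimum at M06-2X/6-31G(d)//B3LYP-D3(BJ)/def2-SVP in the gas phase that comes to 12.4 kcal/mol. The next single point brings a barrier in electronic energy above the reactant at its lowest located minimum at PBE0-D3(BJ)/def2-TZVP//B3LYP-D3(BJ)/def2-SVP in the gas phase that comes to 14.3 kcal/mol.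

Now the two ends of the step. The optimised molecules give a reaction energy of -28.6 kcal/mol in electronic energy between the separate, relaxed molecules of the two sides at B3LYP-D3(BJ)/def2-SVP in the gas phase. The first single point on them yields a reaction energy of -31.8 kcal/mol in electronic energy between the separate, relaxed molecules of the two sides at M06-2X/6-31G(d)//B3LYP-D3(BJ)/def2-SVP in the gas phase. The second yields a reaction energy of -20.7 kcal/mol in electronic energy between the separate, relaxed molecules of the two sides at PBE0-D3(BJ)/def2-TZVP//B3LYP-D3(BJ)/def2-SVP in the gas phase.

What remains is the size of each difference in the barrier, taken in the same order of levels. For the first single point, set against B3LYP-D3(BJ)/def2-SVP, M06-2X/6-31G(d)//B3LYP-D3(BJ)/def2-SVP raises the barrier, counted from the reactant at its lowest located minimum, by 4.2 kcal/mol, both in electronic energy in the gas phase. For the second, set against B3LYP-D3(BJ)/def2-SVP, PBE0-D3(BJ)/def2-TZVP//B3LYP-D3(BJ)/def2-SVP raises the barrier, counted from the reactant at its lowest located minimum, by 6.1 kcal/mol, both in electronic energy in the gas phase.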